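Two bonds have to be made in `CC(C)/[CH:3]=[S+:5]/[O-:7].Brc1ccc([CH:8]=[CH2:2])cc1>>CC(C)[C@@H:3]1[S:5][O:7][CH2:2][C@@H:8]1c1ccc(Br)cc1`: C3-C8 forms and O7-C2 forms. What do you give up on the way? Read the drawing. C8-C2, the double bond of the alkene, drops to a single bond, and C3-S5 drops to a single bond too. Now, what is joined to what? C3 carries the isopropyl group, C8 carries the bromophenyl ring, and C2 is the methylene end of the alkene. Go round the atoms and you get a five-membered ring: C3, S5, O7, C2, C8, and back to C3. The formal charges on S5 and O7 are gone in the product, which is drawn neutral. The step drawn here, read from left to right, is a 1,3-dipolar cycloaddition of a sulfine (a thiocarbonyl oxide) to an alkene.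

Where does the structure of the barrier top come from? The saddle point, where the reacting atoms form a ring of five atoms and the shape is endo, and the minima on both sides were optimised at B3LYP-D3(BJ)/def2-SVP, in the gas phase. Every other level you meet here is a single point on those same geometries. Two questions are open. How high is the barrier to this step, and how far does that number differ from one level to the next? And what does the energy of the whole step come to at each level?

Before any number, the convention: what follows is electronic energy at B3LYP-D3(BJ)/def2-SVP in the gas phase wherever nothing else is named, with each barrier counted from the separated molecules.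

Take the shifts ahead of the barriers themselves, one level at a time. Begin with the neighbour that keeps the basis set of the geometry's own level. Set against B3LYP-D3(BJ)/def2-SVP, B3LYP/def2-SVP//B3LYP-D3(BJ)/def2-SVP raises the barrier, counted from the separated molecules, by 13.2 kcal/mol, both in electronic energy in the gas phase. Return to the functional of the geometry's own level and change the basis set alone. Set against B3LYP-D3(BJ)/def2-SVP, B3LYP-D3(BJ)/6-31G(d)//B3LYP-D3(BJ)/def2-SVP moves the barrier, counted from the separated molecules, by 0.7 kcal/mol, which counts as about the same, both in electronic energy in the gas phase. Another basis set on that functional comes next: set against B3LYP-D3(BJ)/def2-SVP, B3LYP-D3(BJ)/def2-TZVP//B3LYP-D3(BJ)/def2-SVP raises the barrier, counted from the separated molecules, by 9.5 kcal/mol, both in electronic energy in the gas phase. Now change the functional, and hold the basis set of the geometry's own level: set against B3LYP-D3(BJ)/def2-SVP, PBE0-D3(BJ)/def2-SVP//B3LYP-D3(BJ)/def2-SVP moves the barrier, counted from the separated molecules, by 0.6 kcal/mol, which counts as about the same, both in electronic energy in the gas phase. One level remains, the new functional on that other basis set: set against B3LYP-D3(BJ)/def2-SVP, PBE0-D3(BJ)/def2-TZVP//B3LYP-D3(BJ)/def2-SVP raises the barrier, counted from the separated molecules, by 8.2 kcal/mol, both in electronic energy in the gas phase.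

With the shifts in hand, how high does the barrier stand at each of these levels, taken in that same order? On the geometries optimised at B3LYP-D3(BJ)/def2-SVP, the saddle point's and those of the minima on both sides, the barrier in electronic energy above the separated molecules in the gas phase comes to 5.1 kcal/mol at B3LYP-D3(BJ)/def2-SVP, 18.3 kcal/mol at B3LYP/def2-SVP, 5.8 kcal/mol at B3LYP-D3(BJ)/6-31G(d), 14.7 kcal/mol at B3LYP-D3(BJ)/def2-TZVP, 4.5 kcal/mol at PBE0-D3(BJ)/def2-SVP and 13.4 kcal/mol at PBE0-D3(BJ)/def2-TZVP.

Now the other end of the path: what energy separates the ring from where you started? Take the levels in the same order once more. The calculation opens with a reaction energy of -42.3 kcal/mol in electronic energy between the separate, relaxed molecules of the two sides at B3LYP-D3(BJ)/def2-SVP in the gas phase. Beside it stands a reaction energy of -31.0 kcal/mol in electronic energy between the separate, relaxed molecules of the two sides at B3LYP/def2-SVP//B3LYP-D3(BJ)/def2-SVP in the gas phase. Next comes a reaction energy of -41.4 kcal/mol in electronic energy between the separate, relaxed molecules of the two sides at B3LYP-D3(BJ)/6-31G(d)//B3LYP-D3(BJ)/def2-SVP in the gas phase. Then you read a reaction energy of -23.9 kcal/mol in electronic energy between the separate, relaxed molecules of the two sides at B3LYP-D3(BJ)/def2-TZVP//B3LYP-D3(BJ)/def2-SVP in the gas phase. After that stands a reaction energy of -49.6 kcal/mol in electronic energy between the separate, relaxed molecules of the two sides at PBE0-D3(BJ)/def2-SVP//B3LYP-D3(BJ)/def2-SVP in the gas phase. And the last level gives a reaction energy of -32.6 kcal/mol in electronic energy between the separate, relaxed molecules of the two sides at PBE0-D3(BJ)/def2-TZVP//B3LYP-D3(BJ)/def2-SVP in the gas phase.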